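A: Take the reactant end of the path, where the four-membered ring is closed. The step as drawn is `O=[C:3]1[CH:5]=[CH:4][C@@:9]1(F)c1ccco1>>O=[C:3]=[CH:5]/[CH:4]=[C:9](/F)c1ccco1`.

B: Read me the ring on the left.

A: It has four carbons: C3, C5, C4 and C9. C3 carries the carbonyl oxygen. C5 and C4 each carry one hydrogen and share the double bond of the ring. C9 has four different neighbours: C3, C4, the fluorine and the furan ring. The ring closes through the direct bond between C3 and C9.

B: And the right side of the drawing?

A: An open chain that runs from the oxygen through C3, C5 and C4 to C9. C3 now has double bonds on both sides, one to the oxygen and one to C5. C4 and C9 are doubly bonded, and C9 still holds the fluorine and the furan ring. The furan ring stands the same in both drawings and carries no labels.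

B: So which bonds have to change?

A: Four of them, and one of the four breaks. C3-C9 breaks. C3-C5 rises to a double bond. C4-C9 rises to a double bond. C5-C4 drops to a single bond.

A: The step drawn here, read from left to right, is an electrocyclic ring opening of a cyclobutenone to a vinylketene.

B: Then several things are open. How high is the pass between the two ends? Where on the stretch of bond change does the transition state lie? Does the profile break into more than one stage? And what is the state of C3-C9 along the way?

A: To fix the terms: the level is B3LYP-D3(BJ)/def2-SVP in the gas phase and the energies are given in electronic energy, unless something else is named; a barrier is counted from the minimum at the reactant end of the path. Also, by bond order is meant the Wiberg bond order in the IAO basis.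

B: Start with the one bond that must go. Where do C3 and C9 stand near the start of the stretch?

A: At 3% of the stretch of the path in which the bonds change the electronic energy at B3LYP-D3(BJ)/def2-SVP in the gas phase is 3.7 kcal/mol above the minimum at the reactant end of the path, with C3-C9 at 1.67 Å (bond order 0.80).

B: Follow that same bond onward. Where does its change reach the middle?

A: C3-C9 reaches half of its change at 60% of the stretch of the path in which the bonds change.

B: And the saddle point, where does it lie on that stretch?

A: The transition state comes at 66% of that stretch. Judged by how far the bond changes have come, the transition state is late.

B: Is there a second hump anywhere on the way?

A: The path has a single stage.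

B: How high is the saddle point, then?

A: The calculation finds a barrier in electronic energy above the minimum at the reactant end of the path at B3LYP-D3(BJ)/def2-SVP in the gas phase that comes to 21.3 kcal/mol. Beside it stands a barrier in electronic energy above the minimum at the reactant end of the path at ωB97M-V/def2-TZVP//B3LYP-D3(BJ)/def2-SVP in the gas phase that comes to 26.1 kcal/mol.

B: Past the saddle point, what remains between C3 and C9?

A: Look at those two atoms once more, toward the close of the stretch. At 97% of the stretch of the path in which the bonds change the electronic energy at B3LYP-D3(BJ)/def2-SVP in the gas phase is 11.4 kcal/mol above the minimum at the reactant end of the path, with C3-C9 at 2.43 Å (bond order 0.11). The point at 97% of that stretch is not the path's end: its energy stands 24.3 kcal/mol above the minimum at the product end of the path. The step as a whole comes with a reaction energy in electronic energy between the minima at the two ends of the path at B3LYP-D3(BJ)/def2-SVP in the gas phase that comes to -12.9 kcal/mol. B3LYP-D3(BJ)/def2-SVP puts this step's reaction energy too low: on the same geometries ωB97M-V/def2-TZVP gives -5.6 kcal/mol.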